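The ring in which the bonds change has five atoms, and the reaction of the hydroxymethyl member shows them: `CC[CH:4]=[N+:2]=[N-:5].C[C:6]#[C:7]CO>>CC[C@H:4]1[N:2]=[N:5][C:6](C)=[C:7]1CO`. C4, N2 and N5 come from the diazo compound, C6 and C7 from the alkyne. Two bonds form, C4-C7 and N5-C6, and the five atoms close into a ring. In the drawn structures C4-N2 drops to a single bond and C7-C6 drops to a double bond. The ethyl member runs through the same atoms: `CC[CH:4]=[N+:2]=[N-:5].CC[C:7]#[C:6]C>>CC[C@@H:4]1[N:2]=[N:5][C:6](C)=[C:7]1CC`. The two reactions differ in one group. That group stands on C7, an atom that gains a bond, C4-C7, in this step. The hydroxymethyl member carries a hydroxymethyl group on C7, the ethyl member an ethyl group, and C6 bears a methyl group in both.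

What does this exchange on a reacting atom do to the barrier? What does it do at the transition state, and at the end of the step? Unless something else is named, an energy here is an electronic energy at ωB97M-V/def2-TZVP on geometries from B3LYP-D3(BJ)/def2-SVP in the gas phase and a barrier is counted from the separated molecules. In the calculation, going from the ethyl member to the hydroxymethyl member lowers the barrier in electronic energy above the separated molecules at ωB97M-V/def2-TZVP//B3LYP-D3(BJ)/def2-SVP in the gas phase by 2.8 kcal/mol, from 17.1 kcal/mol to 14.3 kcal/mol.

Attention now turns to the two transition states. The atom to ask about is C7, one end of the forming bond C4-C7, and the question is what charge it carries there. Bond orders are Wiberg bond orders in the IAO basis and charges are IAO charges, at B3LYP-D3(BJ)/def2-SVP. The optimised structures show C7 with a charge of -0.10 e at the transition state of the ethyl member and C7 with a charge of -0.12 e at the transition state of the hydroxymethyl member.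

The other forming bond, N5-C6, comes into view with the remaining questions. How far have the two new bonds come, what charges sit on C4, N5 and C6, and how evenly do the bonds change? The two members are about the same in the mean share of their change in bond order that the two forming bonds have made, the charge on C4, the charge on N5, the charge on C6 and the synchronicity, all at the transition state. Where on the path does each saddle point stand? The transition state is early in both members.

The step ends in the closed ring with its C6-C7 double bond. For the two products, the reaction energy in electronic energy between the separate, relaxed molecules of the two sides at ωB97M-V/def2-TZVP//B3LYP-D3(BJ)/def2-SVP in the gas phase for the ethyl member, -58.8 kcal/mol, and that for the hydroxymethyl member, -59.0 kcal/mol, are about the same.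

A second pair of barrier values stands beside the first: the barrier in electronic energy above the separated molecules at B3LYP-D3(BJ)/def2-SVP in the gas phase for the ethyl member, 13.7 kcal/mol, is higher than that for the hydroxymethyl member, 11.0 kcal/mol.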